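`CC(C)(C)[C:1]#[N+:2][CH2-:4].C[CH:8]=[O:5]`

A tert-butyl group sits on C1 of the nitrile ylide `CC(C)(C)[C:1]#[N+:2][CH2-:4]`, and a methyl group sits on C8 of acetaldehyde `C[CH:8]=[O:5]`; the product drawn is `CC(C)(C)[C:1]1=[N:2][CH2:4][O:5][C@H:8]1C`. The step drawn here, read from left to right, is a 1,3-dipolar cycloaddition of a nitrile ylide to a carbonyl group. In the ylide, C1 is triply bonded to N2, which carries a formal positive charge, and N2 is joined to C4, a methylene end with a formal negative charge. C1 bears no hydrogen; its other substituent is the tert-butyl group, attached through a carbon that holds three methyl groups. In acetaldehyde, C8 is the carbonyl carbon: it bears one hydrogen and the methyl group and is doubly bonded to O5. The product is a neutral molecule with no formal charges, built on a five-membered ring that runs C1, N2, C4, O5, C8. Two bonds are new on the product side: C1-C8 forms between the nitrile carbon and the carbonyl carbon, and C4-O5 closes the ring between the methylene end and the carbonyl oxygen. No bond is drawn as gone. C8-O5 drops to a single bond, and the triple bond of the ylide appears as a carbon-nitrogen double bond in the ring. C8 is a stereocentre in the product, drawn as one configuration, with hydrogen, methyl, O5 and C1 around it. The comparison is of electronic energies in the gas phase; reaction energies are differences between the separate, relaxed molecules of the two sides; both levels are run on one set of geometries, from B3LYP-D3(BJ)/def2-SVP. From B3LYP/def2-SVP to B3LYP-D3(BJ)/def2-SVP this step's reaction energy goes from -48.4 kcal/mol to -55.2 kcal/mol; that is a shift of -6.8 kcal/mol. Over 51 counted steps of this class, shifts run from -8.4 kcal/mol to -4.8 kcal/mol in eight cases of ten, with a median of -7.0 kcal/mol; among those counted, this step lies inside that span. For a further step of this class, its reaction energy at B3LYP/def2-SVP less 7.0 kcal/mol stands for the one at B3LYP-D3(BJ)/def2-SVP; the margin is 2.2 kcal/mol (how far the span above reaches from its median); the margin is on the shift between the two levels alone, not on how accurate either level is. On this step: -48.4 kcal/mol less 7.0 kcal/mol gives -55.4 kcal/mol, where B3LYP-D3(BJ)/def2-SVP gives -55.2 kcal/mol; the difference, 0.2 kcal/mol, is inside the margin.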